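What sits on the reacting atoms as drawn in `C/[N:1]=[N+:7](\C)[N-:4]C(=O)C(F)(F)F.CC(=O)[C:8]#[CH:6]>>CC(=O)[C:8]1=[CH:6][N:1](C)[N:7](C)[N:4]1C(=O)C(F)(F)F`? On the chain of three nitrogen atoms in `C/[N:1]=[N+:7](\C)[N-:4]C(=O)C(F)(F)F`, a methyl group sits on N1, a second methyl group sits on the middle atom N7, and a trifluoroacetyl group sits on N4. The carbonyl carbon of that group is bonded directly to N4, and the trifluoromethyl group is bonded to this carbonyl carbon. In `[CH:6]#[C:8]C(C)=O` the two alkyne carbons carry different groups: C8 bears an acetyl group, with its carbonyl carbon bonded directly to C8, and C6 bears a hydrogen atom.

The step drawn here, read from left to right, is a 1,3-dipolar cycloaddition of an azimine to an alkyne.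

Where do the formal charges stand in the azimine? N7 carries a positive charge and N4 a negative charge, and N1 carries none. N1 is joined to N7 by a double bond, and N7 is joined to N4 by a single bond. N1 and N4 are the two ends of the chain, with N7 between them.

Which atoms meet? In `CC(=O)[C:8]1=[CH:6][N:1](C)[N:7](C)[N:4]1C(=O)C(F)(F)F` N1 is bonded to C6 and N4 is bonded to C8. Two bonds form, N1-C6 and N4-C8, and each joins one end of the nitrogen chain to one alkyne carbon. The nitrogen with the methyl group meets the carbon with the hydrogen atom, and the nitrogen with the trifluoroacetyl group meets the carbon with the acetyl group. The two atoms that carry a carbonyl group are neighbours in the product.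

What becomes of the bonds already present? N1-N7 drops to a single bond. C6-C8, drawn triple in the alkyne, is drawn double in the product. N7-N4 is drawn single on both sides. No bond is drawn as broken, nothing leaves, and the product is drawn with no formal charges.

What does the product look like? C8, C6, N1, N7 and N4 are linked in that order into one ring, and N4 closes it back to C8. Every group stays on its atom: the methyl groups on N1 and N7, the trifluoroacetyl group on N4, the acetyl group on C8 and the hydrogen atom on C6.

What do the reacting atoms form at the saddle point? There, N1, N7, N4, C8 and C6 form a ring of five atoms.

Counted from the complex of the two partners, the energies are electronic, at B3LYP-D3(BJ)/def2-SVP in the gas phase; how far a bond has come is measured by the share made of its change in Wiberg bond order from end to end of the path. The barrier comes to 13.9 kcal/mol, the reaction energy to -54.7 kcal/mol. At the saddle point N1-C6 measures 1.97 Å (bond order 0.43) and N4-C8 measures 2.35 Å (bond order 0.22). On the mean the two forming bonds have come 29% of their way at the saddle point; the 158 steps of its class computed alike show a median of 30%, eight of ten between 28% and 32%: this step lies at the lower edge of that span. Halved at the median of their reaction energies, -51.5 kcal/mol, these steps show a median of 29% at the saddle points of the more downhill half and of 30% in the other half: in this class the two halves do not part clearly; this step is of the more downhill half. Beside two other classes computed alike, from the most downhill on, each with its median reaction energy and the median of how far the bonds have come at its saddle points: this step's class, 158 steps: -51.5 kcal/mol, 30%; a four-electron ring opening of a 2H-oxete, 209 steps: -27.6 kcal/mol, 48%; a loss of carbon monoxide from a pyrrole-2,3-dione to an imidoylketene, 49 steps: +39.7 kcal/mol, 75%. At the more reliable ωB97M-V/def2-TZVP the median reaction energy for the loss of carbon monoxide from a pyrrole-2,3-dione to an imidoylketene would be about +31 kcal/mol in place of +39.7 kcal/mol.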